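`O=C1CC[N+:8](=[CH2:1])[N-:5]1.N#CC[C:2]#[CH:9]>>N#CC[C:2]1=[CH:9][CH2:1][N:8]2CCC(=O)[N:5]21`

`O=C1CC[N+:8](=[CH2:1])[N-:5]1.COC(=O)C[C:2]#[CH:9]>>COC(=O)C[C:2]1=[CH:9][CH2:1][N:8]2CCC(=O)[N:5]21`

The pair shown is made of two reactions of a single class: each time, from left to right as drawn, a 1,3-dipolar cycloaddition of an azomethine imine to an alkyne.

Both reactions have the same azomethine imine on the left-hand side: a five-membered ring with a carbonyl group, in which N8 carries the positive formal charge and the exocyclic methylene C1, and the neighbouring N5 carries the negative formal charge. Beside it stands a terminal alkyne, with hydrogen on C9 and a substituent on C2. Each right-hand side is a single neutral molecule, made of two five-membered rings that share a nitrogen-nitrogen bond. The right-hand side has two bonds that the left-hand side lacks: C1-C9 and N5-C2 form. C1-N8 drops to a single bond. C9-C2 is a triple bond on the left-hand side and a double bond on the right-hand side. No link between two atoms is gone. The one group that is changed is the substituent on C2: cyanomethyl in the cyanomethyl member, (methoxycarbonyl)methyl in the (methoxycarbonyl)methyl member. On the left-hand side it sits on C2 as an alkyne carbon, and on the right-hand side on C2 as a ring carbon bonded to N5. Its methylene is attached directly to that atom, and the cyano group or the ester group stands on the methylene, one atom away from C2.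

Both reaction energies are defined alike: the difference between the separate, relaxed molecules of the two sides, with the left-hand side subtracted; the structures of reactants and products were optimised once, at B3LYP-D3(BJ)/def2-SVP, and their harmonic frequencies come from that level too; lower means more negative or less positive, and a lower member is named only where the two differ by more than 1.0 kcal/mol; the reaction energies compared come from the single level B3LYP-D3(BJ)/def2-SVP, for the gas phase; in the free energies the temperature is 298.15 K and each molecule is an ideal gas at 1 atm; two molecules end as one in both reactions: translation and rotation are given up for vibration, a loss of entropy that the free energy counts and the electronic energy does not.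

In electronic energy the reaction energy of the cyanomethyl member is -65.4 kcal/mol and that of the (methoxycarbonyl)methyl member -65.3 kcal/mol: too close to call, the difference being 0.1 kcal/mol.

In free energy, -47.2 kcal/mol is computed as the reaction energy of the cyanomethyl member, -45.7 kcal/mol as that of the (methoxycarbonyl)methyl member; the two differ by 1.5 kcal/mol, with the cyanomethyl member the lower.

Run the (methoxycarbonyl)methyl member's reaction forwards and the cyanomethyl member's backwards, on paper: the energy of that exchange is the (methoxycarbonyl)methyl member's reaction energy less the cyanomethyl member's.

On going from electronic energy to free energy the reaction energy of the cyanomethyl member shifts by +18.2 kcal/mol, the one of the (methoxycarbonyl)methyl member by +19.6 kcal/mol; the difference reads +0.1 kcal/mol in electronic energy and +1.5 kcal/mol in free energy and so changes by 1.4 kcal/mol.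

From 92 reactions of this class 79 pairs were formed and counted: a reaction energy shifts by 17.6 kcal/mol in the median, a difference by 0.7 kcal/mol (sizes only); eight in ten differences change by 1.1 kcal/mol at most; of 55 pairs with a lower member in electronic energy, that member is still the lower in free energy in 54, the other one in none, and the call is too close in 1; the pairs counted for the class include this pair.

If a pair is a new one of this class, carry the difference in electronic energy over unchanged; eight times out of ten the difference in free energy lies within 1.1 kcal/mol of that; of the 55 ranked pairs the ranking survives in 54; one reaction energy alone shifts by 17.6 kcal/mol in the median, at least double the 0.7 kcal/mol of a difference; the 1.1 kcal/mol reflects how the differences scatter, not how accurate the harmonic treatment is.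

The rule, applied to this pair, misses by 1.4 kcal/mol, outside the 1.1 kcal/mol allowed; and a ranking is possible in free energy (the cyanomethyl member lower) but not in electronic energy.

How often such an estimate holds was counted on some computed cases of the class; for further cases it may hold less often.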